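I start with what is drawn. One ester is `C[C:2](=[O:6])[O:9][C@H:4](C(F)(F)F)[CH3:5]`. The other is `COC(=O)c1ccc([C@H:4]([CH3:5])[O:9][C:2](C)=[O:6])cc1`. Both have an acetyl group on O9, with C2 as its carbonyl carbon and O6 as its carbonyl oxygen. Both have a methyl carbon, C5, on C4. C4 also bears O9 and one hydrogen. The fourth group on C4 is the difference: a trifluoromethyl group in one ester, a 4-(methoxycarbonyl)phenyl group in the other. I commit to that as the one change. It sits directly on a reacting atom.

What must happen? I write out the trifluoromethyl case: `C[C:2](=[O:6])[O:9][C@H:4](C(F)(F)F)[CH3:5]>>C[C:2]([OH:6])=[O:9].FC(F)(F)[CH:4]=[CH2:5]`. O6 takes H5 from C5. H5-O6 forms. H5-C5 breaks. C4-O9 breaks. The same bonds change in the 4-(methoxycarbonyl)phenyl case. Each reaction gives acetic acid and an alkene. The reacting atoms form a ring of six atoms at the transition state: C2, O6, H5, C5, C4 and O9.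

Now I set down a forecast made from the structures alone. The forecaster reasoned that C4 would carry positive charge at the transition state. It expected the aryl ring to spread that charge. The para ester should trim this help. The forecaster thought the trifluoromethyl group would pull electrons from C4 and give nothing back. The forecaster expected the 4-(methoxycarbonyl)phenyl member to have the lower barrier and guessed a figure for the gap.

Energies are given in electronic energy at ωB97M-V/def2-TZVP//B3LYP-D3(BJ)/def2-SVP in the gas phase, unless something else is named, and a barrier is counted from the reactant at its lowest located minimum. For the order of the pair, the blind forecast that the 4-(methoxycarbonyl)phenyl member would have the lower barrier holds: the barrier in electronic energy above the reactant at its lowest located minimum at ωB97M-V/def2-TZVP//B3LYP-D3(BJ)/def2-SVP in the gas phase for the 4-(methoxycarbonyl)phenyl member, 50.0 kcal/mol, is lower than that for the trifluoromethyl member, 54.8 kcal/mol. The gap comes next: the blind forecast of 9.0 kcal/mol for the gap by which the 4-(methoxycarbonyl)phenyl member would lie below the other, both barriers taken in electronic energy above the reactant at its lowest located minimum at ωB97M-V/def2-TZVP//B3LYP-D3(BJ)/def2-SVP in the gas phase, came out 4.2 kcal/mol too large.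

I turn to what the change does. The barrier in electronic energy above the reactant at its lowest located minimum at ωB97M-V/def2-TZVP//B3LYP-D3(BJ)/def2-SVP in the gas phase of the trifluoromethyl member lies 4.8 kcal/mol above that of the 4-(methoxycarbonyl)phenyl member. I look at the same pair once more, and the barrier in electronic energy above the reactant at its lowest located minimum at B3LYP-D3(BJ)/def2-SVP in the gas phase for the 4-(methoxycarbonyl)phenyl member, 43.9 kcal/mol, is lower than that for the trifluoromethyl member, 50.8 kcal/mol.

Now the transition states, one bond at a time. By bond order is meant the Wiberg bond order in the IAO basis, by charge the IAO charge, at B3LYP-D3(BJ)/def2-SVP. The changed group sits on C4, and I begin with C4-O9. C4-O9 is further along than H5-C5 at the transition state of the 4-(methoxycarbonyl)phenyl member. I stay with that member and compare H5-O6. At the transition state of the 4-(methoxycarbonyl)phenyl member, H5-O6 is less advanced than C4-O9. Now the trifluoromethyl member. C4-O9 and H5-C5 are about equally far along at the transition state of the trifluoromethyl member.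

How evenly do the bonds change in the two? The synchronicity at the transition state of the 4-(methoxycarbonyl)phenyl member, 0.84, is smaller than that at the transition state of the trifluoromethyl member, 0.96. And the overall progress? The two members are about the same in the mean share of their change in bond order that the three forming and breaking bonds have made and the charge on H5, all at the transition state. And the place on the path? The transition state is central in both members.

Where does each step end? The reaction energy in electronic energy between the separate, relaxed molecules of the two sides at ωB97M-V/def2-TZVP//B3LYP-D3(BJ)/def2-SVP in the gas phase for the trifluoromethyl member, 19.8 kcal/mol, is higher than that for the 4-(methoxycarbonyl)phenyl member, 18.0 kcal/mol.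

Now the charges on the reacting atoms, beginning at C4. The charge on C4 at the transition state of the trifluoromethyl member, 0.03 e, is more negative than that at the transition state of the 4-(methoxycarbonyl)phenyl member, 0.10 e. O6 comes next. The charge on O6 at the transition state of the trifluoromethyl member, -0.45 e, is more positive than that at the transition state of the 4-(methoxycarbonyl)phenyl member, -0.49 e. The atom that departs from C4 is O9. The charge on O9 at the transition state of the 4-(methoxycarbonyl)phenyl member, -0.49 e, is more negative than that at the transition state of the trifluoromethyl member, -0.45 e.

Does the charge on O9 at the transition state go along with the barrier here?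

In this pair the lower barrier in electronic energy above the reactant at its lowest located minimum at ωB97M-V/def2-TZVP//B3LYP-D3(BJ)/def2-SVP in the gas phase goes with the more negative charge on O9 at the transition state.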